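On the board we have a bromine and a difluoromethyl group to look at: `Br[C:5]([CH:8]=[CH2:2])=[CH2:7].FC(F)[CH:3]=[O:1]>>FC(F)[C@@H:3]1[CH2:7][C:5](Br)=[CH:8][CH2:2][O:1]1`. The bromine sits on C5, an inner carbon of the chain C7, C5, C8, C2, whose two ends, C7 and C2, are bare methylene carbons. The difluoromethyl group sits on C3, the carbonyl carbon, which is double-bonded to O1. On the right, C7-C3 and C2-O1 are new bonds, so a six-membered ring closes through C3, C7, C5, C8, C2 and O1. C3-O1 drops to a single bond, C7-C5 and C8-C2 drop to single bonds, and C5-C8 rises to a double bond.

As drawn, from left to right, this step is a hetero-Diels-Alder reaction of a diene with a heterodienophile.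

How high should the climb be? The forecaster reasoned that the difluoromethyl group would make C3 a good acceptor. It expected this to bring the barrier down from that of a plain aliphatic aldehyde. The bromine on C5 should have only a small effect on the barrier height. The forecaster expected a downhill step, and it reasoned that sacrificing a strong carbonyl pi bond would leave the step less exothermic than an all-carbon cycloaddition.

Now we need an energy. Here the level is ωB97M-V/def2-TZVP//B3LYP-D3(BJ)/def2-SVP in the gas phase, energies are told in electronic energy and a barrier is measured from the separated molecules, save where something else is named. For this saddle point the calculation gives a barrier that comes to 19.0 kcal/mol in electronic energy above the separated molecules at ωB97M-V/def2-TZVP//B3LYP-D3(BJ)/def2-SVP in the gas phase. The blind forecast of 23.0 kcal/mol for the barrier in electronic energy above the separated molecules at ωB97M-V/def2-TZVP//B3LYP-D3(BJ)/def2-SVP in the gas phase came out 4.0 kcal/mol too high.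

Let us keep the saddle point and change the kind of energy. With zero-point energy included, we arrive at a barrier that comes to 21.0 kcal/mol in electronic energy with zero-point energy above the separated molecules at ωB97M-V/def2-TZVP//B3LYP-D3(BJ)/def2-SVP in the gas phase. Enthalpy brings us to a barrier that comes to 20.1 kcal/mol in enthalpy above the separated molecules at ωB97M-V/def2-TZVP//B3LYP-D3(BJ)/def2-SVP in the gas phase. Free energy gives a barrier that comes to 34.4 kcal/mol in free energy (harmonic, 1 atm) above the separated molecules at ωB97M-V/def2-TZVP//B3LYP-D3(BJ)/def2-SVP in the gas phase.

The treatment of low modes after Grimme places each vibration's entropy between that of a harmonic oscillator and that of a free rotor, closer to the rotor the softer the vibration, while zero-point energy and enthalpy stay harmonic. With that treatment we write down a barrier that comes to 35.0 kcal/mol in free energy (low modes after Grimme, 1 atm) above the separated molecules at ωB97M-V/def2-TZVP//B3LYP-D3(BJ)/def2-SVP in the gas phase. Changing the standard state, we have a barrier that comes to 32.6 kcal/mol in free energy (harmonic, 1 M) above the separated molecules at ωB97M-V/def2-TZVP//B3LYP-D3(BJ)/def2-SVP in the gas phase. The same standard state with the Grimme treatment gives a barrier that comes to 33.1 kcal/mol in free energy (low modes after Grimme, 1 M) above the separated molecules at ωB97M-V/def2-TZVP//B3LYP-D3(BJ)/def2-SVP in the gas phase.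

Next we hold the geometries and change the method. On the geometries optimised at B3LYP-D3(BJ)/def2-SVP, the saddle point's and those of the minima on both sides, the barrier in electronic energy above the separated molecules in the gas phase comes to 12.9 kcal/mol at B3LYP-D3(BJ)/def2-SVP, 19.4 kcal/mol at B3LYP/6-31G(d), 16.5 kcal/mol at ωB97X-D/def2-SVP, 20.1 kcal/mol at ωB97X-D/def2-TZVP and 19.0 kcal/mol at ωB97M-V/def2-TZVP. Starting from the geometry's own level, going from B3LYP-D3(BJ)/def2-SVP to B3LYP/6-31G(d)//B3LYP-D3(BJ)/def2-SVP, in electronic energy in the gas phase, raises the barrier, counted from the separated molecules, by 6.5 kcal/mol. Likewise, going from B3LYP-D3(BJ)/def2-SVP to ωB97X-D/def2-SVP//B3LYP-D3(BJ)/def2-SVP, in electronic energy in the gas phase, raises the barrier, counted from the separated molecules, by 3.6 kcal/mol. And going from B3LYP-D3(BJ)/def2-SVP to ωB97X-D/def2-TZVP//B3LYP-D3(BJ)/def2-SVP, in electronic energy in the gas phase, raises the barrier, counted from the separated molecules, by 7.2 kcal/mol.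

Where does the step lead? The path gives a reaction energy that comes to -31.3 kcal/mol in electronic energy between the minima at the two ends of the path at ωB97M-V/def2-TZVP//B3LYP-D3(BJ)/def2-SVP in the gas phase. Its geometry level gives a reaction energy that comes to -30.0 kcal/mol in electronic energy between the minima at the two ends of the path at B3LYP-D3(BJ)/def2-SVP in the gas phase. The separated sides give a reaction energy that comes to -34.7 kcal/mol in electronic energy between the separate, relaxed molecules of the two sides at ωB97M-V/def2-TZVP//B3LYP-D3(BJ)/def2-SVP in the gas phase. The blind forecast of -23.0 kcal/mol for the reaction energy in electronic energy between the separate, relaxed molecules of the two sides at ωB97M-V/def2-TZVP//B3LYP-D3(BJ)/def2-SVP in the gas phase came out 11.7 kcal/mol too high.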